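Start with the drawing, since it tells a synthetic chemist most of what to look for: `F[C:4]1=[C:8](c2ncco2)[O:5][C:2](=[O:9])[C:10]1=[O:1]>>[O+:9]#[C-:2].F[C:4]([C:8](c1ncco1)=[O:5])=[C:10]=[O:1]`. The left side is a five-membered ring made of C4, C8, O5, C2 and C10. C2 is a carbonyl carbon carrying O9, and it is bonded to the ring oxygen O5 and to C10. C10 is a second carbonyl carbon, carrying O1, so the two carbonyl groups stand side by side. C4 carries the fluorine and is bonded to C10. C8 carries the oxazole ring and is bonded to O5, with a double bond between C8 and C4.

Both bonds that break belong to C2: O5-C2 breaks and C2-C10 breaks. C2 leaves with O9 as carbon monoxide. In what stays behind, O5-C8 rises to a double bond, C4-C8 drops to a single bond and C10-C4 rises to a double bond. The step drawn here, read from left to right, is a loss of carbon monoxide from a furan-2,3-dione to an alpha-oxoketene.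

From the structures alone, what should this cost? The forecaster reasoned that the two adjacent carbonyls would make C2 cheap to loosen. It expected carbon monoxide to be a very stable fragment to lose. The forecaster judged that the oxazole ring would support the new carbonyl on C8. It concluded that the barrier should suit a fragmentation run on heating.

The forecaster pictured two strong ring bonds giving way to the triple bond of carbon monoxide and to new pi bonds. It expected the electronic balance to be uphill, since ketenes should be energetic species.

Now for the numbers: the level is ωB97M-V/def2-TZVP//B3LYP-D3(BJ)/def2-SVP in the gas phase, the energies are given in electronic energy and a barrier is counted from the reactant at its lowest located minimum, unless something else is named. For the ring as drawn, the calculation gives a barrier of 32.8 kcal/mol at ωB97M-V/def2-TZVP//B3LYP-D3(BJ)/def2-SVP in the gas phase, in electronic energy, above the reactant at its lowest located minimum. The blind forecast of 33.0 kcal/mol for the barrier in electronic energy above the reactant at its lowest located minimum at ωB97M-V/def2-TZVP//B3LYP-D3(BJ)/def2-SVP in the gas phase turned out 0.2 kcal/mol too high, which counts as a hit.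

The same saddle point has a second starting point. The calculation also has a barrier of 32.7 kcal/mol at ωB97M-V/def2-TZVP//B3LYP-D3(BJ)/def2-SVP in the gas phase, in electronic energy, above the minimum at the reactant end of the path.

A practical reader next asks how much the choice of method moves the figure. One set of structures, the saddle point and the minima on both sides as optimised at B3LYP-D3(BJ)/def2-SVP, gives a barrier in electronic energy above the reactant at its lowest located minimum in the gas phase of 35.1 kcal/mol at B3LYP-D3(BJ)/def2-SVP, 32.5 kcal/mol at M06-2X/6-311+G(d,p), 39.3 kcal/mol at ωB97X-D/def2-SVP and 32.8 kcal/mol at ωB97M-V/def2-TZVP. Set against B3LYP-D3(BJ)/def2-SVP, M06-2X/6-311+G(d,p)//B3LYP-D3(BJ)/def2-SVP lowers the barrier, counted from the reactant at its lowest located minimum, by 2.6 kcal/mol; both barriers are in electronic energy in the gas phase. Set against B3LYP-D3(BJ)/def2-SVP, ωB97X-D/def2-SVP//B3LYP-D3(BJ)/def2-SVP raises the barrier, counted from the reactant at its lowest located minimum, by 4.2 kcal/mol; both barriers are in electronic energy in the gas phase.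

That leaves the place where the step ends. The step costs a reaction energy of 20.9 kcal/mol at ωB97M-V/def2-TZVP//B3LYP-D3(BJ)/def2-SVP in the gas phase, in electronic energy, between the minima at the two ends of the path. A second count comes to a reaction energy of 27.7 kcal/mol at B3LYP-D3(BJ)/def2-SVP in the gas phase, in electronic energy, between the minima at the two ends of the path. A third count comes to a reaction energy of 22.3 kcal/mol at ωB97M-V/def2-TZVP//B3LYP-D3(BJ)/def2-SVP in the gas phase, in electronic energy, between the separate, relaxed molecules of the two sides. The blind forecast of 8.0 kcal/mol for the reaction energy in electronic energy between the separate, relaxed molecules of the two sides at ωB97M-V/def2-TZVP//B3LYP-D3(BJ)/def2-SVP in the gas phase turned out 14.3 kcal/mol too low.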